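Two bonds have to be made in `[F:5][C:3][F:4].CC(C)(c1cccc(C#N)c1)[C:6]#[CH:7]>>CC(C)(c1cccc(C#N)c1)[C:6]1=[CH:7][C@@:3]1([F:5])[F:4]`, and a sceptic starts by counting them: C3-C7 forms and C3-C6 forms, while the drawing shows no bond that breaks. C3 is the carbene carbon and carries both fluorine atoms. C6 bears the carbon with two methyl groups and the cyanophenyl ring, and C7 bears a hydrogen. C7-C6 is drawn triple in the alkyne and double in the product. The product holds a three-membered ring. The step drawn here, read from left to right, is an addition of a singlet carbene to an alkyne (a cyclopropene forms).

What has to be known next? How high does the barrier to this addition stand, what separates the two sides in energy, and how far does each figure depend on the level that delivers it? The terms of every figure must be fixed at the outset: the level is B3LYP-D3(BJ)/def2-SVP in the gas phase and the energies are given in electronic energy, unless something else is named; a barrier is counted from the separated molecules. The saddle point and the minima on both sides were optimised at B3LYP-D3(BJ)/def2-SVP, and each other level named here is a single point on those geometries.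

So what does the geometry's own level deliver for the climb? The calculation arrives at a barrier in electronic energy above the separated molecules at B3LYP-D3(BJ)/def2-SVP in the gas phase that comes to 3.8 kcal/mol. For the whole step, it brings a -58.6 kcal/mol reaction energy in electronic energy between the separate, relaxed molecules of the two sides at B3LYP-D3(BJ)/def2-SVP in the gas phase.

How much of the barrier belongs to the dispersion term? That has to be asked of the number itself. At B3LYP-D3(BJ)/def2-SVP, in electronic energy, the D3(BJ) dispersion term lowers the barrier, counted from the separated molecules, by 4.9 kcal/mol. With that term taken away, the same structures carry a barrier in electronic energy above the separated molecules at B3LYP/def2-SVP//B3LYP-D3(BJ)/def2-SVP in the gas phase that comes to 8.7 kcal/mol. The whole step then stands at a -54.8 kcal/mol reaction energy in electronic energy between the separate, relaxed molecules of the two sides at B3LYP/def2-SVP//B3LYP-D3(BJ)/def2-SVP in the gas phase.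

What happens when the basis set changes as well? This single point yields a barrier in electronic energy above the separated molecules at B3LYP/6-31G(d)//B3LYP-D3(BJ)/def2-SVP in the gas phase that comes to 7.6 kcal/mol. Its figure for the whole step is a -52.9 kcal/mol reaction energy in electronic energy between the separate, relaxed molecules of the two sides at B3LYP/6-31G(d)//B3LYP-D3(BJ)/def2-SVP in the gas phase. Measured against the geometry's own level, in electronic energy in the gas phase, the change from B3LYP-D3(BJ)/def2-SVP to B3LYP/6-31G(d)//B3LYP-D3(BJ)/def2-SVP raises the barrier, counted from the separated molecules, by 3.8 kcal/mol.

Two levels remain to be questioned, and each has to be read on its own terms. The first brings a barrier in electronic energy above the separated molecules at ωB97X-D/6-311+G(d,p)//B3LYP-D3(BJ)/def2-SVP in the gas phase that comes to 9.2 kcal/mol. Beside it stands a -55.1 kcal/mol reaction energy in electronic energy between the separate, relaxed molecules of the two sides at ωB97X-D/6-311+G(d,p)//B3LYP-D3(BJ)/def2-SVP in the gas phase. In electronic energy in the gas phase, the change from B3LYP-D3(BJ)/def2-SVP to ωB97X-D/6-311+G(d,p)//B3LYP-D3(BJ)/def2-SVP raises the barrier, counted from the separated molecules, by 5.4 kcal/mol.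

The last single point offers a barrier in electronic energy above the separated molecules at ωB97M-V/def2-TZVP//B3LYP-D3(BJ)/def2-SVP in the gas phase that comes to 11.1 kcal/mol. For the whole step, it offers a -51.0 kcal/mol reaction energy in electronic energy between the separate, relaxed molecules of the two sides at ωB97M-V/def2-TZVP//B3LYP-D3(BJ)/def2-SVP in the gas phase. In electronic energy in the gas phase, the change from B3LYP-D3(BJ)/def2-SVP to ωB97M-V/def2-TZVP//B3LYP-D3(BJ)/def2-SVP raises the barrier, counted from the separated molecules, by 7.3 kcal/mol.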